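Bonds to make and break, labels as drawn: `C/[CH:7]=[CH:10]/C.Fc1cc(F)cc([C:3](=[O:4])[O:1][OH:6])c1>>C[C@@H:7]1[C@@H:10](C)[O:6]1.Fc1cc(F)cc([C:3]([OH:4])=[O:1])c1`. The step drawn here, read from left to right, is an epoxidation of an alkene by a peracid (the Prilezhaev reaction).

Three bonds are new on the product side: C7-O6, C10-O6 and H6-O4. Two are gone: O6-O1 and O6-H6. On the left stands the alkene, a chain of four carbons with C7 and C10 as its two middle atoms, joined by the double bond; each of them carries one methyl group and one hydrogen, and the two methyl groups are trans across that bond. Its partner is the peracid: a benzene ring with fluorine on two ring carbons, both meta to the ring carbon that bears C3. C3 has a double bond to O4 and a single bond to O1, and the chain runs on from O1 to O6, which carries H6. O6 is the atom the alkene takes: it leaves O1 and H6 and ends up bonded to both C7 and C10.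

On the right, one product is the epoxide, a three-membered ring of C7, C10 and O6. C7-C10 drops to a single bond, and the two methyl groups stand trans across the ring, with C7 and C10 now stereocentres. The other product is the difluorobenzoic acid. H6 passes from O6 to O4, C3-O4 drops to a single bond and O1-C3 rises to a double bond, which leaves a carboxylic acid group on the ring with O1 as its carbonyl oxygen and O4 as its hydroxyl oxygen.

By reaction energy is meant the difference between the separate, relaxed molecules of the two sides; both levels are run on one set of geometries, from B3LYP-D3(BJ)/def2-SVP; all energies are electronic energies in the gas phase. This step's reaction energy is -51.6 kcal/mol at B3LYP-D3(BJ)/def2-SVP and -53.5 kcal/mol at ωB97M-V/def2-TZVP; that is a shift of -1.9 kcal/mol. Within the class, over 503 counted steps, the shift has a median of -2.0 kcal/mol, eight of ten from -2.8 kcal/mol to -1.4 kcal/mol; this step is among those counted and lies inside that span. As to a further step of the class, the class's rule gives that step's reaction energy at ωB97M-V/def2-TZVP as the one at B3LYP-D3(BJ)/def2-SVP less 2.0 kcal/mol, give or take 0.8 kcal/mol, that span's farthest reach from its median; it is the shift's spread that the margin measures: how near either level comes to the true value is another matter. On this step: -51.6 kcal/mol less 2.0 kcal/mol gives -53.6 kcal/mol, where ωB97M-V/def2-TZVP gives -53.5 kcal/mol; the two values lie 0.1 kcal/mol apart, inside the margin.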